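`O=[C:4]=[CH:8]Cl.FC(F)(F)c1cccc([CH:5]=[O:2])c1>>O=[C:4]1[C@H:8](Cl)[C@@H:5](c2cccc(C(F)(F)F)c2)[O:2]1`

`O=[C:4]=[CH:8]Cl.COC(OC)[CH:5]=[O:2]>>COC(OC)[C@H:5]1[C@H:8](Cl)[C:4](=O)[O:2]1`

The two reactions shown share their class: either one, taken from left to right as drawn, is a [2+2] cycloaddition of a ketene with a carbonyl compound to a beta-lactone.

The single change between the two structures is the group on C5: a 3-(trifluoromethyl)phenyl group in the 3-(trifluoromethyl)phenyl member, a dimethoxymethyl group in the dimethoxymethyl member. The left-hand side of each reaction holds two separate molecules. One of them is common to both members: chloroketene, `O=[C:4]=[CH:8]Cl`, in which the carbonyl carbon C4 is double-bonded to C8 and C8 carries the chlorine. The other is an aldehyde with C5 double-bonded to O2: `FC(F)(F)c1cccc([CH:5]=[O:2])c1` in the 3-(trifluoromethyl)phenyl member, `COC(OC)[CH:5]=[O:2]` in the dimethoxymethyl member.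

The right-hand side of each reaction holds one molecule with a four-membered ring: `O=[C:4]1[C@H:8](Cl)[C@@H:5](c2cccc(C(F)(F)F)c2)[O:2]1` in the 3-(trifluoromethyl)phenyl member, `COC(OC)[C@H:5]1[C@H:8](Cl)[C:4](=O)[O:2]1` in the dimethoxymethyl member. Two bonds form, C8-C5 and C4-O2, and they close the ring. C8-C4 drops to a single bond, and C5-O2 drops to a single bond.

The changed group sits directly on an atom whose bonds change. On the left-hand side it is attached to C5 as the aldehyde carbon; on the right-hand side it is attached to C5 as the ring carbon bonded to O2 and C8. The atom joined to C5 is a benzene ring carbon in the 3-(trifluoromethyl)phenyl member and a carbon bearing two methoxy groups in the dimethoxymethyl member.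

Lower means more negative or less positive, and a lower member is named only where the two differ by more than 1.0 kcal/mol; one definition serves both members: right-hand side less left-hand side, taken between the separate, relaxed molecules of the two sides; the same structures, those optimised in the gas phase, are used in both media; the four reaction energies are electronic energies, computed at B3LYP-D3(BJ)/def2-SVP. The 3-(trifluoromethyl)phenyl member's reaction energy in the gas phase amounts to -33.1 kcal/mol, the dimethoxymethyl member's to -43.0 kcal/mol: the dimethoxymethyl member is lower in reaction energy by 9.9 kcal/mol. For the reaction energy in a conductor-like polarizable continuum model of toluene the calculation returns -33.3 kcal/mol for the 3-(trifluoromethyl)phenyl member and -42.9 kcal/mol for the dimethoxymethyl member, so that the dimethoxymethyl member lies 9.6 kcal/mol lower. The difference, the dimethoxymethyl member's reaction energy less the 3-(trifluoromethyl)phenyl member's, is what a formal exchange would cost or give: the dimethoxymethyl member's reaction forwards together with the 3-(trifluoromethyl)phenyl member's backwards. The shifts from the gas phase to the conductor-like model of toluene are -0.2 kcal/mol (the 3-(trifluoromethyl)phenyl member) and +0.1 kcal/mol (the dimethoxymethyl member); that takes the difference from -9.9 kcal/mol to -9.6 kcal/mol: a change of 0.3 kcal/mol. The count for this class covers 461 pairs built from 357 reactions: the median shift of a reaction energy is 0.2 kcal/mol in size, the median change of a difference 0.2 kcal/mol; eight in ten differences change by 0.4 kcal/mol or less; 393 pairs can be ranked in the gas phase, and in the conductor-like model of toluene the ranking is unchanged in 387, reversed in none and lost, as too close, in 6; that count includes this pair. Looking ahead to the next pair of this class, carry the difference in the gas phase over unchanged; eight times out of ten the difference in the conductor-like model of toluene lies within 0.4 kcal/mol of that; the lower member stays the lower in 387 of 393 pairs that can be ranked; for a single reaction energy the median shift, 0.2 kcal/mol, is not above the 0.2 kcal/mol by which a difference changes; what is measured is the change of medium, not the error of the continuum model. In this pair the difference changes by 0.3 kcal/mol, within the rule's 0.4 kcal/mol; the ranking is the same both times: the dimethoxymethyl member lies lower in the gas phase and in the conductor-like model of toluene.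

How often such an estimate holds was counted on some computed cases of the class; for further cases it may hold less often.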